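At the reactant end of the path stand the two partners, and the step between them is drawn as `CC(=O)[N-:7]/[N+:4](C)=[N:2]/C.CC(=O)O[CH:9]=[CH2:8]>>CC(=O)O[C@H:9]1[N:7](C(C)=O)[N:4](C)[N:2](C)[CH2:8]1`. The step drawn here, read from left to right, is a 1,3-dipolar cycloaddition of an azimine to an alkene. In the dipole `CC(=O)[N-:7]/[N+:4](C)=[N:2]/C`, a chain of three nitrogens runs from N7, which bears the acetyl group and the negative charge, through N4, which bears a methyl group and the positive charge, to N2, which bears a methyl group and is joined to N4 by a double bond. The alkene `CC(=O)O[CH:9]=[CH2:8]` carries its acetoxy group on C9, and C8 is its methylene end. Each end of the nitrogen chain must take up one alkene carbon: N2-C8 forms, and N7-C9 forms. N2-N4 drops to a single bond, and C8-C9 drops to a single bond. The drawn product `CC(=O)O[C@@H]1CN(C)N(C)N1C(C)=O` is a five-membered ring of three nitrogens and two carbons. One ring carbon bears the acetoxy group and is bonded to the nitrogen with the acetyl group; the other ring carbon is a methylene bonded to a nitrogen with a methyl group. The middle nitrogen of the ring bears the other methyl group, and the formal charges of the dipole are gone. The transition state of this path is endo, with the acetoxy group as the reference group.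

In what comes next, the level is B3LYP-D3(BJ)/def2-SVP in the gas phase and the energies are given in electronic energy, unless something else is named; a barrier is counted from the complex of the two partners. Bond orders are Wiberg bond orders in the IAO basis. How far apart do N2 and C8 stand, and N7 and C9, near the start of the stretch in which the bonds change? 2% into the stretch of the path in which the bonds change, the electronic energy at B3LYP-D3(BJ)/def2-SVP in the gas phase stands at 6.8 kcal/mol above the complex of the two partners; N2-C8 is 2.63 Å long (bond order 0.06), N7-C9 is 2.60 Å long (0.06). Where along that stretch does the transition state lie? The transition state comes at 53% of the stretch of the path in which the bonds change, and judged by how far the bond changes have come, the transition state is central. Along the path the bonds change in one stage. How high does the transition state stand? The calculation gives a barrier of 17.4 kcal/mol in electronic energy above the complex of the two partners at B3LYP-D3(BJ)/def2-SVP in the gas phase. Beside it stands a barrier of 23.4 kcal/mol in electronic energy above the complex of the two partners at ωB97M-V/def2-TZVP//B3LYP-D3(BJ)/def2-SVP in the gas phase.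

On the product side of the transition state, the atoms to look at are again N2, C8, N7 and C9. 74% into the stretch of the path in which the bonds change, the electronic energy at B3LYP-D3(BJ)/def2-SVP in the gas phase stands at 9.1 kcal/mol above the complex of the two partners; N2-C8 is 1.73 Å long (bond order 0.80), N7-C9 is 1.91 Å long (0.61). The point at 74% of that stretch is not the path's end: its energy stands 36.0 kcal/mol above the minimum at the product end of the path. The step has a reaction energy of -26.9 kcal/mol in electronic energy between the minima at the two ends of the path at B3LYP-D3(BJ)/def2-SVP in the gas phase.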